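Faced with `C/[N:1]=[C:5](\C1CCC1)[C:2](C)=[N+:6]=[N-:3]>>C[n:1]1[c:5](C2CCC2)[c:2](C)[n:6][n:3]1`, the forecaster thought that the chain already stood ready for closure. As drawn, from left to right, this step is a ring closure of an alpha-diazoimine to a 1,2,3-triazole.

Let us take this slowly and walk along the chain on the board. N1 carries a methyl group and is double-bonded to C5. C5 carries the cyclobutyl ring and is joined by a single bond to C2. C2 carries another methyl group and is double-bonded to N6, which bears the formal positive charge. N6 is in turn double-bonded to N3, which bears the formal negative charge. The drawing has one bond forming, N1-N3. In the product we count a five-membered ring of three nitrogen atoms in a row and two carbon atoms, with a methyl group on one ring carbon and the cyclobutyl ring on the other.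

Now we go back to how the forecaster went on from those structures. The forecaster reasoned that the imine as drawn already turned N1 toward N3. It concluded that no costly isomerisation about the N1-C5 double bond would have to be paid for before closure. The forecaster judged that the new ring would bring a great deal of delocalization energy. It reasoned that the step should therefore run strongly downhill. Because the closure should be strongly downhill and should start from a pre-organized planar chain, the forecaster expected an early transition state. It expected the N1-N3 distance at that point to stand well beyond a full bond. The forecaster pictured the barrier as paid for by bending the diazo linkage out of linearity and by bringing the two nitrogen ends together.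

With that on the board, we turn to the calculation. We ask it for the saddle point between the two ends of the path, and it locates one with a single imaginary frequency of 192i cm-1. Let us look at the contact that is closing. The optimised structure has N1-N3 measuring 2.41 Å at the transition state. The forecast of 2.15 Å for N1-N3 was 0.26 Å too short. For scale, we write beside it N1-N3 measuring 1.35 Å at the product end of the path.

We take the energies next, and we want the convention up on the board before any figure goes there: energies are given in electronic energy at ωB97M-V/def2-TZVP//B3LYP-D3(BJ)/def2-SVP in the gas phase, unless something else is named, and a barrier is counted from the reactant at its lowest located minimum. Across the whole step, the calculation finds a reaction energy in electronic energy between the separate, relaxed molecules of the two sides at ωB97M-V/def2-TZVP//B3LYP-D3(BJ)/def2-SVP in the gas phase that comes to -33.2 kcal/mol. The climb to the saddle point comes out as a 9.3 kcal/mol barrier in electronic energy above the reactant at its lowest located minimum at ωB97M-V/def2-TZVP//B3LYP-D3(BJ)/def2-SVP in the gas phase. The blind forecast of 12.0 kcal/mol for the barrier in electronic energy above the reactant at its lowest located minimum at ωB97M-V/def2-TZVP//B3LYP-D3(BJ)/def2-SVP in the gas phase was 2.7 kcal/mol too high.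

What does the electron distribution look like at the top of that climb? We fix our terms: charges are IAO charges and bond orders are Wiberg bond orders in the IAO basis, at B3LYP-D3(BJ)/def2-SVP. On the imine nitrogen we write N1 with a charge of -0.33 e at the reactant end of the path, and beside it N1 with a charge of -0.30 e at the transition state. On the outer nitrogen of the diazo group we write N3 with a charge of -0.11 e at the reactant end of the path, and beside it N3 with a charge of -0.07 e at the transition state.

How far have the bonds moved by then? The chain carries a bond order of 1.11 for C5-C2, a bond order of 1.74 for N1-C5 and a bond order of 2.23 for N6-N3. The new contact has a bond order of 0.23 for N1-N3. On the scale of its whole journey, N1-N3 has covered 14% of the way to its product bond order. The blind forecast that the transition state would be early holds: the saddle point is early.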